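Notes to self, one step, start from the drawing. In `[O:6]=[C:2]1[C@H:3]2CC[C@@H:7]1[CH:4]=[C:5]2[N+](=O)[O-]` the nitro group sits on C5, and C5 is doubly bonded to C4, which carries a hydrogen. C5 is also bonded to C3, and C4 to C7. C3 and C7 are the two bridgeheads, each with one hydrogen. They are tied to each other by two methylene groups and by the ketone carbon C2, which holds O6. Reading across to the products, C7-C2 and C3-C2 break, and C2 and O6 leave as carbon monoxide. C7-C4 rises to a double bond, C5-C3 rises to a double bond and C4-C5 drops to a single bond, leaving a nitro-substituted diene, while C2-O6 rises to a triple bond.

How hard should this be? The forecaster reasoned that bridged ketones of this type should fragment on moderate warming. The nitro group should lower the energy of the alkene orbitals that take up electron density, and that should shade the barrier down a little. For the overall energy the forecaster expected a downhill step. It reasoned that relief of the sharp angle at C2 and conjugation in the diene would outweigh the two carbon-carbon bonds lost.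

Now the numbers: what follows is electronic energy at ωB97M-V/def2-TZVP on geometries from B3LYP-D3(BJ)/def2-SVP in the gas phase wherever nothing else is named, with each barrier counted from the reactant at its lowest located minimum. The saddle point stands at a 33.7 kcal/mol barrier in electronic energy above the reactant at its lowest located minimum at ωB97M-V/def2-TZVP//B3LYP-D3(BJ)/def2-SVP in the gas phase. As for that climb, the blind forecast of 29.0 kcal/mol for the barrier in electronic energy above the reactant at its lowest located minimum at ωB97M-V/def2-TZVP//B3LYP-D3(BJ)/def2-SVP in the gas phase was 4.7 kcal/mol too low. The product side comes with a reaction energy in electronic energy between the separate, relaxed molecules of the two sides at ωB97M-V/def2-TZVP//B3LYP-D3(BJ)/def2-SVP in the gas phase that comes to 4.3 kcal/mol. The blind forecast of -12.0 kcal/mol for the reaction energy in electronic energy between the separate, relaxed molecules of the two sides at ωB97M-V/def2-TZVP//B3LYP-D3(BJ)/def2-SVP in the gas phase was 16.3 kcal/mol too low.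

Same saddle point, other kinds of energy. Next in line is a 31.2 kcal/mol barrier in electronic energy with zero-point energy above the reactant at its lowest located minimum at ωB97M-V/def2-TZVP//B3LYP-D3(BJ)/def2-SVP in the gas phase. The enthalpy of activation is the enthalpy difference between saddle point and reactant, meaning electronic and zero-point energy plus thermal motion and a pressure-volume term. Here that is a 31.7 kcal/mol barrier in enthalpy above the reactant at its lowest located minimum at ωB97M-V/def2-TZVP//B3LYP-D3(BJ)/def2-SVP in the gas phase. The free energy, with harmonic modes, comes as a 30.5 kcal/mol barrier in free energy (harmonic, 1 atm) above the reactant at its lowest located minimum at ωB97M-V/def2-TZVP//B3LYP-D3(BJ)/def2-SVP in the gas phase, and the other standard state gives a 30.5 kcal/mol barrier in free energy (harmonic, 1 M) above the reactant at its lowest located minimum at ωB97M-V/def2-TZVP//B3LYP-D3(BJ)/def2-SVP in the gas phase. Treating the low modes differently gives a 30.7 kcal/mol barrier in free energy (low modes after Grimme, 1 atm) above the reactant at its lowest located minimum at ωB97M-V/def2-TZVP//B3LYP-D3(BJ)/def2-SVP in the gas phase, alongside a 30.7 kcal/mol barrier in free energy (low modes after Grimme, 1 M) above the reactant at its lowest located minimum at ωB97M-V/def2-TZVP//B3LYP-D3(BJ)/def2-SVP in the gas phase.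

The same ladder exists at the geometry's own level. Going from electronic energy to electronic energy with zero-point energy at B3LYP-D3(BJ)/def2-SVP in the gas phase lowers the barrier, counted from the reactant at its lowest located minimum, by 2.5 kcal/mol. Going from electronic energy to enthalpy at B3LYP-D3(BJ)/def2-SVP in the gas phase lowers the barrier, counted from the reactant at its lowest located minimum, by 2.0 kcal/mol. Going from electronic energy to free energy (harmonic, 1 atm) at B3LYP-D3(BJ)/def2-SVP in the gas phase lowers the barrier, counted from the reactant at its lowest located minimum, by 3.2 kcal/mol. Going from electronic energy to free energy (low modes after Grimme, 1 M) at B3LYP-D3(BJ)/def2-SVP in the gas phase lowers the barrier, counted from the reactant at its lowest located minimum, by 3.0 kcal/mol.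

Then the method, with the structures left untouched. On the geometries optimised at B3LYP-D3(BJ)/def2-SVP, the saddle point's and those of the minima on both sides, the barrier in electronic energy above the reactant at its lowest located minimum in the gas phase comes to 30.1 kcal/mol at B3LYP-D3(BJ)/def2-SVP, 30.9 kcal/mol at M06-2X/6-311+G(d,p), 34.6 kcal/mol at PBE0-D3(BJ)/def2-TZVP, 37.8 kcal/mol at ωB97X-D/def2-SVP and 33.7 kcal/mol at ωB97M-V/def2-TZVP. One at a time: set against B3LYP-D3(BJ)/def2-SVP, M06-2X/6-311+G(d,p)//B3LYP-D3(BJ)/def2-SVP moves the barrier, counted from the reactant at its lowest located minimum, by 0.8 kcal/mol, which counts as about the same, both in electronic energy in the gas phase. Set against B3LYP-D3(BJ)/def2-SVP, PBE0-D3(BJ)/def2-TZVP//B3LYP-D3(BJ)/def2-SVP raises the barrier, counted from the reactant at its lowest located minimum, by 4.5 kcal/mol, both in electronic energy in the gas phase. Set against B3LYP-D3(BJ)/def2-SVP, ωB97X-D/def2-SVP//B3LYP-D3(BJ)/def2-SVP raises the barrier, counted from the reactant at its lowest located minimum, by 7.7 kcal/mol, both in electronic energy in the gas phase.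

Solvent comes last, with two continuum treatments for each of two media. Going from the gas phase to a conductor-like polarizable continuum model of acetonitrile at B3LYP-D3(BJ)/def2-SVP, in electronic energy, raises the barrier, counted from the reactant at its lowest located minimum, by 1.4 kcal/mol, and going from the gas phase to the SMD (solvation model based on density) continuum model of acetonitrile at B3LYP-D3(BJ)/def2-SVP, in electronic energy, raises the barrier, counted from the reactant at its lowest located minimum, by 2.5 kcal/mol. For the second medium, going from the gas phase to a conductor-like polarizable continuum model of toluene at B3LYP-D3(BJ)/def2-SVP, in electronic energy, moves the barrier, counted from the reactant at its lowest located minimum, by 0.8 kcal/mol, which counts as about the same, and going from the gas phase to the SMD (solvation model based on density) continuum model of toluene at B3LYP-D3(BJ)/def2-SVP, in electronic energy, raises the barrier, counted from the reactant at its lowest located minimum, by 1.9 kcal/mol.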